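The forecaster thought first of an amine reaching for an alkene carbon of its own chain. The structures say as much: in `C=[C:4](/[CH:8]=[CH:6]\C)[NH2:5]` the amino nitrogen N5 sits on C4, and C6 stands at the other end of the C8-C6 double bond. In `C=[C:4]1[CH-:8][C@@H:6](C)[NH2+:5]1` N5-C6 forms, and a ring of four atoms closes through C4, C8, C6 and N5. As drawn, N5 then carries a positive formal charge and C8 a negative one.

What would one have to know to guess the height of the climb? The forecaster reasoned that the nitrogen lone pair is partly shared with the neighbouring double bond on C4, so that it should be a weaker nucleophile than a simple amine. It reasoned that the alkene carries only a methyl group and should offer nothing to welcome the attack. The forecaster argued that the small ring would cost energy, and that separated charges with no surrounding medium would cost further energy. From all this it expected a very large barrier. The forecaster held that so costly a product should pull the saddle point toward itself, so that the transition state would be late. The new bond was therefore expected to be close to its final length at the saddle point.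

How long is the new bond at the top of the path? The calculation gives N5-C6 measuring 1.83 Å at the transition state, and then N5-C6 measuring 1.55 Å at the product end of the path. How much of a bond is that? A convention is needed here: bond orders are Wiberg bond orders in the IAO basis and charges are IAO charges, at B3LYP-D3(BJ)/def2-SVP. The calculation then gives a bond order of 0.60 for N5-C6 at the transition state, alongside a bond order of 1.24 for C8-C6 and a bond order of 1.31 for C4-C8. On the progress of the closing bond, N5-C6 has made 68% of its change in bond order. Does the change come all at once? According to the calculation, the path runs in one stage.

Where does the charge go? On the nitrogen the calculation finds a charge of -0.49 e on N5 at the reactant end of the path and a charge of -0.33 e on N5 at the transition state. On the carbon it attacks, the calculation finds a charge of -0.12 e on C6 at the reactant end of the path and a charge of 0.07 e on C6 at the transition state.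

Now the energies, and for them a second convention: unless something else is named, an energy here is an electronic energy at ωB97M-V/def2-TZVP on geometries from B3LYP-D3(BJ)/def2-SVP in the gas phase, and a barrier is counted from the minimum at the reactant end of the path. For the climb the calculation gives a barrier of 69.4 kcal/mol in electronic energy above the minimum at the reactant end of the path at ωB97M-V/def2-TZVP//B3LYP-D3(BJ)/def2-SVP in the gas phase. For the whole step it gives a reaction energy of 58.1 kcal/mol in electronic energy between the minima at the two ends of the path at ωB97M-V/def2-TZVP//B3LYP-D3(BJ)/def2-SVP in the gas phase.

What became of each guess? On the distance: the blind forecast of 1.80 Å for N5-C6 at the transition state came out 0.03 Å too short, which counts as a hit. On the place of the saddle point: the blind forecast that the transition state would be late holds: the saddle point is late. On the height: the blind forecast of 52.0 kcal/mol for the barrier in electronic energy above the minimum at the reactant end of the path at ωB97M-V/def2-TZVP//B3LYP-D3(BJ)/def2-SVP in the gas phase came out 17.4 kcal/mol too low.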